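How high is the barrier of this step, and which of the many numbers should I call the barrier?

Let us begin with the drawing: `Fc1ccc([N:4]=[N+:7]=[N-:3])cc1.c1cc([C:8]#[CH:6])co1>>Fc1ccc(-[n:4]2[n:7][n:3][cH:6][c:8]2-c2ccoc2)cc1`. N4 stands at one end of the azide chain and carries the fluorophenyl group, and N3 stands at the other end with no substituent. C8 is the inner alkyne carbon and carries the furyl group, while C6 is the terminal alkyne carbon and carries a hydrogen. N4-C8 forms and N3-C6 forms. The drawn product is a triazole ring of five atoms, with the fluorophenyl and furyl groups on neighbouring ring atoms.

As drawn, from left to right, this step is a 1,3-dipolar cycloaddition of an azide to an alkyne.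

From these structures the forecaster reasoned that the azide must bend and the alkyne must distort. It thought neither partner was strongly activated. The forecaster judged the fluorine too remote to change the reactivity of the azide much. The furyl group should lower the barrier by polarising the triple bond. The two substituents on adjacent ring atoms should raise it slightly and offset part of that gain. For the reaction energy, the forecaster reasoned that two pi bonds are traded for two new sigma bonds. It expected the new triazole ring and its conjugation with both substituents to add further stabilisation.

Now we can turn to the numbers, and one convention comes with them: energies are given in electronic energy at ωB97M-V/def2-TZVP//B3LYP-D3(BJ)/def2-SVP in the gas phase and a barrier is counted from the separated molecules, unless something else is named. The calculation gives this step a barrier of 19.4 kcal/mol in electronic energy above the separated molecules at ωB97M-V/def2-TZVP//B3LYP-D3(BJ)/def2-SVP in the gas phase. The blind forecast of 26.0 kcal/mol for the barrier in electronic energy above the separated molecules at ωB97M-V/def2-TZVP//B3LYP-D3(BJ)/def2-SVP in the gas phase lies 6.6 kcal/mol over the calculated value.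

That figure is the bare electronic energy, so let us go through the other kinds one at a time. Zero-point energy is the vibrational energy that a molecule keeps even in its lowest state. Including it gives a barrier of 19.9 kcal/mol in electronic energy with zero-point energy above the separated molecules at ωB97M-V/def2-TZVP//B3LYP-D3(BJ)/def2-SVP in the gas phase. Enthalpy brings a barrier of 19.7 kcal/mol in enthalpy above the separated molecules at ωB97M-V/def2-TZVP//B3LYP-D3(BJ)/def2-SVP in the gas phase. Free energy brings a barrier of 31.8 kcal/mol in free energy (harmonic, 1 atm) above the separated molecules at ωB97M-V/def2-TZVP//B3LYP-D3(BJ)/def2-SVP in the gas phase. Treating the low modes after Grimme gives a barrier of 33.4 kcal/mol in free energy (low modes after Grimme, 1 atm) above the separated molecules at ωB97M-V/def2-TZVP//B3LYP-D3(BJ)/def2-SVP in the gas phase. The other standard state gives a barrier of 29.9 kcal/mol in free energy (harmonic, 1 M) above the separated molecules at ωB97M-V/def2-TZVP//B3LYP-D3(BJ)/def2-SVP in the gas phase. With the low modes treated the same way, it gives a barrier of 31.5 kcal/mol in free energy (low modes after Grimme, 1 M) above the separated molecules at ωB97M-V/def2-TZVP//B3LYP-D3(BJ)/def2-SVP in the gas phase.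

So far every count has begun at the separated molecules. The two partners also form a complex, and the count can begin there instead. From that minimum the same saddle point stands at a barrier of 26.0 kcal/mol in electronic energy above the complex of the two partners at ωB97M-V/def2-TZVP//B3LYP-D3(BJ)/def2-SVP in the gas phase. The same start in free energy gives a barrier of 26.9 kcal/mol in free energy (harmonic, 1 atm) above the complex of the two partners at ωB97M-V/def2-TZVP//B3LYP-D3(BJ)/def2-SVP in the gas phase.

Where does the step lead? The path ends with a reaction energy that comes to -64.9 kcal/mol in electronic energy between the minima at the two ends of the path at ωB97M-V/def2-TZVP//B3LYP-D3(BJ)/def2-SVP in the gas phase. The geometry method gives a reaction energy that comes to -61.8 kcal/mol in electronic energy between the minima at the two ends of the path at B3LYP-D3(BJ)/def2-SVP in the gas phase. The separated sides give a reaction energy that comes to -71.5 kcal/mol in electronic energy between the separate, relaxed molecules of the two sides at ωB97M-V/def2-TZVP//B3LYP-D3(BJ)/def2-SVP in the gas phase. The blind forecast of -58.0 kcal/mol for the reaction energy in electronic energy between the separate, relaxed molecules of the two sides at ωB97M-V/def2-TZVP//B3LYP-D3(BJ)/def2-SVP in the gas phase lies 13.5 kcal/mol over the calculated value.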